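`CC(=O)/[CH:2]=[N+:5](/C)[O-:3].C[C:4]#[CH:1]`

Which bonds have to be made and broken among C2, N5, O3, C1 and C4 in `CC(=O)/[CH:2]=[N+:5](/C)[O-:3].C[C:4]#[CH:1]>>CC(=O)[C@@H:2]1[N:5](C)[O:3][CH:1]=[C:4]1C`, and how high is the barrier of this step?

The step drawn here, read from left to right, is a 1,3-dipolar cycloaddition of a nitrone to an alkyne.

Two bonds have to form: C2-C4, between the carbon of the nitrone and the internal carbon of the alkyne, and O3-C1, between the nitrone oxygen and the terminal carbon of the alkyne. No bond has to be broken outright. C2-N5, a double bond in the nitrone, drops to a single bond, and C4-C1, a triple bond in the alkyne, becomes a double bond.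

The nitrone is a chain of three atoms: C2, N5 and O3. C2 bears one hydrogen and an acetyl group, whose carbonyl takes no part in the bond changes. N5 bears a methyl group and a formal positive charge. O3 has no other substituent and bears a formal negative charge. N5-O3 is drawn as a single bond on both sides of the arrow. The alkyne is propyne: C1 is its terminal carbon and bears one hydrogen, while C4 bears a methyl group. The two ends of the alkyne differ, and the drawn product gives the pairing: the oxygen end of the nitrone is tied to the hydrogen-bearing C1, and the carbon end to the methyl-bearing C4.

New in the product is a five-membered ring of C2, C4, C1, O3 and N5, with no formal charges. C2 is now a stereocentre of drawn configuration, bearing a hydrogen and the acetyl group between N5 and C4.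

Electronic energies in the gas phase, barriers from the separated molecules; both levels on geometries from B3LYP-D3(BJ)/def2-SVP.

Between B3LYP/def2-SVP and B3LYP-D3(BJ)/def2-SVP this step's barrier moves by -7.7 kcal/mol: from 17.2 kcal/mol to 9.5 kcal/mol.

In its class, 194 steps computed alike, the same change comes to -7.7 kcal/mol in the median and to between -9.1 kcal/mol and -6.1 kcal/mol in eight of ten: this step lies inside that span.

A next step of this class computed alike: its barrier at B3LYP/def2-SVP plus the class's median, give or take 1.6 kcal/mol, is what to expect at B3LYP-D3(BJ)/def2-SVP: it held in eight of ten or more of these steps.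

For this step the sum is 9.5 kcal/mol and the barrier at B3LYP-D3(BJ)/def2-SVP 9.5 kcal/mol: 0.0 kcal/mol apart, within the allowance.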